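Study notes on one saddle point: `c1c[cH:1][n:6][n:8][cH:9]1.Cl[C:3]#[CH:2]>>Cl[c:3]1[cH:1]cc[cH:9][cH:2]1.[N:8]#[N:6]`.

`c1c[cH:1][n:6][n:8][cH:9]1` is a six-membered ring. In it N6 and N8 sit side by side, C1 stands next to N6 and C9 next to N8, and each of these two carbons carries a hydrogen. In `[CH:2]#[C:3]Cl` the chlorine stands on C3 and a hydrogen on C2. Reading across the arrow, C9-C2 and C1-C3 form, and C9-N8 and N6-C1 break. N8 and N6 leave as `N#N`, and the chlorine stays on C3 in the ring of `Clc1ccccc1`.

The step drawn here, read from left to right, is a Diels-Alder reaction of a triazine or pyridazine with an alkyne in which dinitrogen leaves in the same kinetic step. From the saddle point the path followed at this level leads down to the aromatic ring and dinitrogen and passes the bicyclic adduct's geometry without stopping at a minimum.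

What I want pinned down: how high is this saddle point, in which kind of energy, and counted from where?

Convention from here on: the setting, unless another is named: electronic energy, ωB97M-V/def2-TZVP//B3LYP-D3(BJ)/def2-SVP, the gas phase, with a barrier measured from the separated molecules. The step starts out with a barrier of 30.4 kcal/mol above the separated molecules, in electronic energy at ωB97M-V/def2-TZVP//B3LYP-D3(BJ)/def2-SVP in the gas phase. One rung on, the same saddle point carries a barrier of 31.0 kcal/mol above the separated molecules, in electronic energy with zero-point energy at ωB97M-V/def2-TZVP//B3LYP-D3(BJ)/def2-SVP in the gas phase. The next rung brings a barrier of 30.2 kcal/mol above the separated molecules, in enthalpy at ωB97M-V/def2-TZVP//B3LYP-D3(BJ)/def2-SVP in the gas phase.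

The quantity that goes into a rate constant is the difference between the transition state and the reactants at a chosen temperature and standard state, with the thermal terms included.

The calculation has a barrier of 41.9 kcal/mol above the separated molecules, in free energy (harmonic, 1 atm) at ωB97M-V/def2-TZVP//B3LYP-D3(BJ)/def2-SVP in the gas phase. Changing the treatment of the low modes brings a barrier of 42.0 kcal/mol above the separated molecules, in free energy (low modes after Grimme, 1 atm) at ωB97M-V/def2-TZVP//B3LYP-D3(BJ)/def2-SVP in the gas phase. Changing the standard state on the harmonic value brings a barrier of 40.0 kcal/mol above the separated molecules, in free energy (harmonic, 1 M) at ωB97M-V/def2-TZVP//B3LYP-D3(BJ)/def2-SVP in the gas phase. The same change on the Grimme value brings a barrier of 40.1 kcal/mol above the separated molecules, in free energy (low modes after Grimme, 1 M) at ωB97M-V/def2-TZVP//B3LYP-D3(BJ)/def2-SVP in the gas phase.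

All of these count from the separated molecules. The two partners also come together ahead of the saddle point. From there the saddle point stands at a barrier of 33.7 kcal/mol above the complex of the two partners, in electronic energy at ωB97M-V/def2-TZVP//B3LYP-D3(BJ)/def2-SVP in the gas phase. Its free-energy counterpart is a barrier of 35.9 kcal/mol above the complex of the two partners, in free energy (low modes after Grimme, 1 atm) at ωB97M-V/def2-TZVP//B3LYP-D3(BJ)/def2-SVP in the gas phase.

How far apart do the two zeros lie? Counted from the complex of the two partners the barrier in electronic energy at B3LYP-D3(BJ)/def2-SVP in the gas phase is 4.5 kcal/mol higher than counted from the separated molecules. One caution: in a basis of this size each partner borrows the other's basis functions once the two are close, which lowers the complex and the transition state by a few kcal/mol against the separated molecules (basis-set superposition).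

Now where the step leads. The step ends with a reaction energy of -108.0 kcal/mol between the minima at the two ends of the path, in electronic energy at ωB97M-V/def2-TZVP//B3LYP-D3(BJ)/def2-SVP in the gas phase. The path also shows a reaction energy of -104.9 kcal/mol between the minima at the two ends of the path, in electronic energy at B3LYP-D3(BJ)/def2-SVP in the gas phase.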